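What lay before the forecaster, and what stayed hidden from it? The structures lay open, along with the bonds that change. Every number of the calculation stayed out of sight. The reaction as drawn is `FC(F)(F)[C:5]#[N+:1][S-:8].CS[CH:9]=[CH2:4]>>CS[C@@H:9]1[C:5](C(F)(F)F)=[N:1][S:8][CH2:4]1`.

As drawn, from left to right, this step is a 1,3-dipolar cycloaddition of a nitrile sulfide to an alkene.

Who brings what? Partner A is `FC(F)(F)[C:5]#[N+:1][S-:8]`, which bears N1, C5 and S8, and partner B is `[CH2:4]=[CH:9]SC`, which bears C4 and C9. The drawing shows C5 bearing the trifluoromethyl group and C9 bearing the methylthio group. Two bonds form, C5-C9 and S8-C4. The triple bond C5-N1 drops to a double bond, and C9-C4 drops to a single bond. The product is a five-membered ring.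

How high should the climb be? The forecaster reasoned that the trifluoromethyl group would pull density out of the dipole and lower its empty orbital. It expected the methylthio group to push density into the alkene and raise its filled orbital. The forecaster argued that the best orbital pairing would therefore join C5 to C4. The drawn path joins C5 to C9 and should pay a penalty for that mismatch. The forecaster expected the reactivity of both partners to temper the penalty.

How long should the forming bonds be at the top of the climb? The forecaster reasoned that a small, directional carbon centre would make C5-C9 the tighter contact. It expected the large, soft sulfur to keep S8-C4 long. The reach of C4 toward sulfur should still draw that bond in somewhat.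

And where on the path should the saddle point lie? The forecaster inferred that so strongly exothermic a step should pass an early transition state. Both forming bonds should still be extended there.

Now the calculation takes over. The level is ωB97M-V/def2-TZVP//B3LYP-D3(BJ)/def2-SVP in the gas phase and the energies are given in electronic energy, unless something else is named; a barrier is counted from the separated molecules. What separates the two ends of the step? The calculation gives a -60.9 kcal/mol reaction energy in electronic energy between the separate, relaxed molecules of the two sides at ωB97M-V/def2-TZVP//B3LYP-D3(BJ)/def2-SVP in the gas phase.

How high is the barrier between them? The path runs in one stage. On the geometries optimised at B3LYP-D3(BJ)/def2-SVP, the saddle point's and those of the minima on both sides, the barrier in electronic energy above the separated molecules in the gas phase comes to 4.3 kcal/mol at B3LYP-D3(BJ)/def2-TZVP, 4.3 kcal/mol at M06-2X/6-31G(d), 7.0 kcal/mol at M06-2X/def2-TZVP and 5.7 kcal/mol at ωB97M-V/def2-TZVP. The blind forecast of 13.0 kcal/mol for the barrier in electronic energy above the separated molecules at ωB97M-V/def2-TZVP//B3LYP-D3(BJ)/def2-SVP in the gas phase came out 7.3 kcal/mol too high.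

How do the frontier orbitals of the partners stand? Partner B offers the HOMO of partner B at -5.8 eV at B3LYP-D3(BJ)/def2-SVP, and partner A offers the LUMO of partner A at -1.7 eV at B3LYP-D3(BJ)/def2-SVP. The gap from the HOMO of partner B to the LUMO of partner A at B3LYP-D3(BJ)/def2-SVP, 4.2 eV, is smaller than the gap from the HOMO of partner A to the LUMO of partner B at B3LYP-D3(BJ)/def2-SVP, 7.0 eV.

What does it cost to bend the partners into shape? The electronic distortion energy of partner B at B3LYP-D3(BJ)/def2-SVP in the gas phase, 4.4 kcal/mol, is smaller than that of partner A, 13.7 kcal/mol. Opposite that distortion stands an electronic interaction energy of -17.2 kcal/mol between the two distorted partners at the transition state at B3LYP-D3(BJ)/def2-SVP in the gas phase.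

What are the forming bonds like in the optimised geometry? The carbon-carbon contact reaches a C5-C9 distance of 1.52 Å at the product end of the path. The optimised structure has a C5-C9 distance of 2.24 Å at the transition state. The forecast of 2.30 Å for C5-C9 came out 0.06 Å too long, which counts as a hit.

The sulfur-carbon contact comes next, with an S8-C4 distance of 1.85 Å at the product end of the path. The optimised structure shows an S8-C4 distance of 2.78 Å at the transition state. The forecast of 2.50 Å for S8-C4 came out 0.28 Å too short.

One question remains, the look of the transition state. By bond order is meant the Wiberg bond order in the IAO basis, by charge the IAO charge, at B3LYP-D3(BJ)/def2-SVP. The forming bonds carry a C5-C9 bond order of 0.28 at the transition state and an S8-C4 bond order of 0.25. Beside them stand a C5-N1 bond order of 2.14 and a C9-C4 bond order of 1.65. The two forming bonds have made 27% of their change in bond order on average. The blind forecast that the transition state would be early holds: the saddle point is early.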